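`C[CH:7](C)[S:9][S@@:1](C1CCCC1)=[O:6]`

The ring in which the bonds change has five atoms at the saddle point: H7, C7, S9, S1 and O6, as labelled in the reaction `C[CH:7](C)[S:9][S@@:1](C1CCCC1)=[O:6]>>C[C:7](C)=[S:9].C1CCC([S:1][OH:6])C1`. As drawn, from left to right, this step is a syn elimination of a thiosulfinate over five centres, giving a thiocarbonyl compound and a sulfenic acid.

The structures of the left side can be read directly. S1 carries the cyclopentyl ring and O6, and it is joined to S9. S9 is joined to C7, the carbon that bears the two methyl groups and H7. On the right side, the former H7 stands on O6, and S1 and S9 lie in separate molecules. In this step H7-O6 forms, H7-C7 breaks and S9-S1 breaks. As drawn, C7-S9 rises to a double bond and S1-O6 drops to a single bond.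

The saddle point and the minima on both sides were optimised at B3LYP-D3(BJ)/def2-SVP in the gas phase. Every other level in this discussion is a single point on those structures, and the discussion is confined to this saddle point and these levels. How high does the saddle point stand above the reactant? How far does that figure differ from level to level? What does the reaction energy come to at each of them?

Unless something else is named, barriers are counted from the reactant at its lowest located minimum and given in electronic energy, in the gas phase, at B3LYP-D3(BJ)/def2-SVP.

The shifts come ahead of the barriers themselves. The first level to consider differs in name from the geometry's own level by the dispersion term alone. Going from B3LYP-D3(BJ)/def2-SVP to B3LYP/def2-SVP//B3LYP-D3(BJ)/def2-SVP, in electronic energy in the gas phase, lowers the barrier, counted from the reactant at its lowest located minimum, by 1.1 kcal/mol. The next level keeps that functional's name and takes another basis set. Going from B3LYP-D3(BJ)/def2-SVP to B3LYP/6-31G(d)//B3LYP-D3(BJ)/def2-SVP, in electronic energy in the gas phase, raises the barrier, counted from the reactant at its lowest located minimum, by 1.9 kcal/mol (this shift includes the effect of dropping the dispersion correction). Another functional then comes in on that same basis set. Going from B3LYP-D3(BJ)/def2-SVP to M06-2X/6-31G(d)//B3LYP-D3(BJ)/def2-SVP, in electronic energy in the gas phase, raises the barrier, counted from the reactant at its lowest located minimum, by 4.5 kcal/mol. The remaining level brings a further functional and a further basis set at once. Going from B3LYP-D3(BJ)/def2-SVP to ωB97X-D/6-311+G(d,p)//B3LYP-D3(BJ)/def2-SVP, in electronic energy in the gas phase, raises the barrier, counted from the reactant at its lowest located minimum, by 4.8 kcal/mol.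

Now the barriers, in the same order of levels, beginning from the geometry's own. The calculation places the saddle point at a barrier that comes to 18.7 kcal/mol above the reactant at its lowest located minimum, in electronic energy at B3LYP-D3(BJ)/def2-SVP in the gas phase. Next stands a barrier that comes to 17.6 kcal/mol above the reactant at its lowest located minimum, in electronic energy at B3LYP/def2-SVP//B3LYP-D3(BJ)/def2-SVP in the gas phase. The change of basis set brings a barrier that comes to 20.6 kcal/mol above the reactant at its lowest located minimum, in electronic energy at B3LYP/6-31G(d)//B3LYP-D3(BJ)/def2-SVP in the gas phase. The third single point yields a barrier that comes to 23.2 kcal/mol above the reactant at its lowest located minimum, in electronic energy at M06-2X/6-31G(d)//B3LYP-D3(BJ)/def2-SVP in the gas phase. The fourth yields a barrier that comes to 23.5 kcal/mol above the reactant at its lowest located minimum, in electronic energy at ωB97X-D/6-311+G(d,p)//B3LYP-D3(BJ)/def2-SVP in the gas phase.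

The two ends of the step remain. The left side is the single molecule `CC(C)S[S@](=O)C1CCCC1`, and the right side is the pair `CC(C)=S` and `OSC1CCCC1`. The geometry's own level assigns this change a 14.3 kcal/mol reaction energy between the separate, relaxed molecules of the two sides, in electronic energy at B3LYP-D3(BJ)/def2-SVP in the gas phase. The first single point assigns it a 6.0 kcal/mol reaction energy between the separate, relaxed molecules of the two sides, in electronic energy at B3LYP/def2-SVP//B3LYP-D3(BJ)/def2-SVP in the gas phase. The second gives a 7.0 kcal/mol reaction energy between the separate, relaxed molecules of the two sides, in electronic energy at B3LYP/6-31G(d)//B3LYP-D3(BJ)/def2-SVP in the gas phase. The third gives a 10.7 kcal/mol reaction energy between the separate, relaxed molecules of the two sides, in electronic energy at M06-2X/6-31G(d)//B3LYP-D3(BJ)/def2-SVP in the gas phase. The fourth gives an 8.1 kcal/mol reaction energy between the separate, relaxed molecules of the two sides, in electronic energy at ωB97X-D/6-311+G(d,p)//B3LYP-D3(BJ)/def2-SVP in the gas phase. Outside that comparison, ωB97M-V/def2-TZVP, which benchmarks usually find more accurate, gives this step a barrier of 30.0 kcal/mol and a reaction energy of +18.0 kcal/mol on the same geometries.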